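Read from the drawing `C/[CH:9]=[N+:1]1\CCC(=O)[N-:2]1.C/[CH:5]=[N:4]/C>>C[C@H:9]1[N:1]2CCC(=O)[N:2]2[C@@H:5](C)[N:4]1C`, C9 carries a methyl group and a hydrogen and is double-bonded to N1, which bears the formal positive charge. N1 is also bonded to N2, which bears the formal negative charge and stands next to a carbonyl group. This nitrogen pair belongs to a five-membered ring that also holds two methylene groups and the carbonyl carbon. In the partner imine, C5 carries a methyl group and a hydrogen, and N4 carries a methyl group.

The step drawn here, read from left to right, is a 1,3-dipolar cycloaddition of an azomethine imine to an imine.

Two bonds form, C9-N4 and N2-C5. C9-N1 drops to a single bond, and N4-C5 drops to a single bond. The saddle point between these structures has the endo shape. How high does it stand? And how much of the answer depends on the kind of energy, the level and the medium chosen for the count?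

For a common reference, unless the sentence names something else, read every energy as electronic energy at ωB97M-V/def2-TZVP on geometries from B3LYP-D3(BJ)/def2-SVP in the gas phase and every barrier as measured from the separated molecules. The calculation places the saddle point at a barrier that comes to 9.3 kcal/mol above the separated molecules, in electronic energy at ωB97M-V/def2-TZVP//B3LYP-D3(BJ)/def2-SVP in the gas phase.

Vibrational terms enter next. Zero-point energy brings a barrier that comes to 11.7 kcal/mol above the separated molecules, in electronic energy with zero-point energy at ωB97M-V/def2-TZVP//B3LYP-D3(BJ)/def2-SVP in the gas phase. The following step along this series is enthalpy, which gives a barrier that comes to 10.7 kcal/mol above the separated molecules, in enthalpy at ωB97M-V/def2-TZVP//B3LYP-D3(BJ)/def2-SVP in the gas phase.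

The free energy of activation is the difference in Gibbs free energy between the transition state and the separated reactants, each taken in a stated standard state.

The calculation arrives at a barrier that comes to 25.7 kcal/mol above the separated molecules, in free energy (harmonic, 1 atm) at ωB97M-V/def2-TZVP//B3LYP-D3(BJ)/def2-SVP in the gas phase. The treatment of the low modes is the next choice, and it yields a barrier that comes to 25.7 kcal/mol above the separated molecules, in free energy (low modes after Grimme, 1 atm) at ωB97M-V/def2-TZVP//B3LYP-D3(BJ)/def2-SVP in the gas phase.

The standard state is the remaining choice. The harmonic treatment now gives a barrier that comes to 23.8 kcal/mol above the separated molecules, in free energy (harmonic, 1 M) at ωB97M-V/def2-TZVP//B3LYP-D3(BJ)/def2-SVP in the gas phase.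

Now the geometries stay fixed and the functional and basis set change. One set of structures, the saddle point and the minima on both sides as optimised at B3LYP-D3(BJ)/def2-SVP, gives a barrier in electronic energy above the separated molecules in the gas phase of 6.2 kcal/mol at B3LYP-D3(BJ)/def2-SVP, 10.7 kcal/mol at M06-2X/def2-TZVP, 11.8 kcal/mol at ωB97X-D/def2-TZVP and 9.3 kcal/mol at ωB97M-V/def2-TZVP.

The surrounding medium enters last, as a shift on the barrier. The barrier, counted from the separated molecules, rises by 6.4 kcal/mol on the way from the gas phase into a conductor-like polarizable continuum model of acetonitrile, at B3LYP-D3(BJ)/def2-SVP, in electronic energy. The barrier, counted from the separated molecules, rises by 5.9 kcal/mol on the way from the gas phase into the SMD (solvation model based on density) continuum model of acetonitrile, at B3LYP-D3(BJ)/def2-SVP, in electronic energy. The barrier, counted from the separated molecules, rises by 3.3 kcal/mol on the way from the gas phase into a conductor-like polarizable continuum model of toluene, at B3LYP-D3(BJ)/def2-SVP, in electronic energy. The barrier, counted from the separated molecules, rises by 2.9 kcal/mol on the way from the gas phase into the SMD (solvation model based on density) continuum model of toluene, at B3LYP-D3(BJ)/def2-SVP, in electronic energy.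

The path leads to `C[C@@H:9]1[N:4](C)[C@H:5](C)[N:2]2C(=O)CC[N:1]12`, in which C9, N1, N2, C5 and N4 form a new ring. The step has a -19.6 kcal/mol reaction energy between the minima at the two ends of the path, in electronic energy at B3LYP-D3(BJ)/def2-SVP in the gas phase. It also has a -24.6 kcal/mol reaction energy between the minima at the two ends of the path, in electronic energy at ωB97M-V/def2-TZVP//B3LYP-D3(BJ)/def2-SVP in the gas phase.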